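`[CoH:3]<-1(<-[CH:1](=[CH2:6]1)[C@@H]1[C@@H](c2ccc(OC)cc2)NC(=O)O1)(<-[C-]#[O+])(<-[P:4](c1ccccc1)(c1ccccc1)c1ccccc1)<-[C-:5]#[O+]`

How high is the barrier for this step? Start with the drawing, where a cobalt hydride holds the alkene C1-C6 side-on. `[CoH:3]<-1(<-[CH:1](=[CH2:6]1)[C@@H]1[C@@H](c2ccc(OC)cc2)NC(=O)O1)(<-[C-]#[O+])(<-[P:4](c1ccccc1)(c1ccccc1)c1ccccc1)<-[C-:5]#[O+]>>[Co:3](<-[P:4](c1ccccc1)(c1ccccc1)c1ccccc1)(<-[C-]#[O+])(<-[C-:5]#[O+])[CH2:6][CH2:1][C@H]1OC(=O)N[C@@H]1c1ccc(cc1)OC`. C6 is the terminal methylene, and C1 carries a cyclic carbamate ring that bears a methoxyphenyl group. The step is an insertion of an alkene into a cobalt-hydrogen bond that gives the linear alkyl. At the start Co3 holds triphenylphosphine and two carbon monoxide ligands. OrbMol v2 (a neural network potential) yielded both energies and geometries; OrbMol v2 imitates ωB97M-V/def2-TZVPD, and a small network trained at that level on similar steps corrected geometries and energies alike. At the start the alkene is already lined up with the bond from Co3 to H3. At the start P4 stands opposite H3 on Co3, and at the end it still stands opposite H3. C1-H3 forms, and Co3-H3 and Co3-C1 pass into an agostic contact.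

The forecaster saw the drawing, the kind of step, the method and a note on the starting form, but no number. The forecaster read the start as a crowded, electron-saturated hydride and reasoned that the strongly donating phosphine opposite H3 weakened Co3-H3 and made H3 more hydridic. It judged that the alignment left little reorganisation to do and that migration of hydrogen from cobalt to a neighbouring carbon was intrinsically easy, and it expected a low barrier. It reasoned that delivery to C1, the substituted carbon, cost slightly more than delivery to a bare methylene, with crowding from the ring and the phosphine partly offset by relief as the alkene became a linear alkyl. It judged the product formally electron-deficient, with an open site on cobalt, and it weighed the lost alkene donation and the lost bond from cobalt to hydrogen against the new bonds that C1 and C6 gained. It expected a stabilising agostic contact from a neighbouring carbon and its hydrogen, perhaps with help from the ring oxygen, and a modestly downhill step. Finally, it expected a tight, fairly early saddle point, with Co3-H3 stretched only modestly and C1-H3 still long.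

Now turn to the calculated path. The complex was computed as a singlet throughout. The zero is the first minimum, in gas-phase electronic energy. The answer to your question is a climb of 1.8 kcal/mol to the saddle point. The path was followed from a single starting conformer. Then look at the far end of the path. The step ends 1.2 kcal/mol below its start, which leaves an activation barrier of 3.0 kcal/mol for the way back. In one direction, forward or back, the barrier lies near the error of the method. Zero-point energy is left out of the electronic energies, while a hydrogen moves in this step. Set these energies beside the forecast. For the barrier the forecast came to 8.0 kcal/mol, 6.2 kcal/mol too high. For the end minus the start the forecast was -5.0 kcal/mol, 3.8 kcal/mol too low.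

Next, follow H3 as it travels from the metal to the carbon. C1-H3 runs from 1.62 Å at the top of the barrier to 1.23 Å in the final form. Co3-H3 is 1.46 Å in the starting form, 1.49 Å at the top of the barrier and 1.62 Å in the final form. Co3-C1 goes from 2.16 Å through 2.12 Å at the top of the barrier to 2.15 Å. The drawing omits it, but at the end H3 and C1 are still held by Co3, an agostic contact. Meanwhile the former alkene carbons stay bonded to each other, and C6 stays bonded to Co3. At the top of the barrier C1-C6 stands at 1.40 Å; it is 1.37 Å in the starting form and 1.47 Å in the final form. At the top of the barrier Co3-C6 is 2.07 Å, in the final form 1.97 Å. The ligands on cobalt take part as well. In the starting form Co3-P4 is 2.19 Å, at the top of the barrier 2.17 Å, in the final form 2.13 Å. In the starting form Co3-C5 is 1.77 Å, at the top of the barrier 1.79 Å, in the final form 1.82 Å. Now compare the saddle point with the forecast. The forecast of 1.62 Å for C1-H3 in the transition state met the computed value. The guess of 1.54 Å for Co3-H3 at the saddle was 0.05 Å too long.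

Finally, keep in mind what was left untried. No other reactive group of the molecule was examined; rearranged forms were left out. Only this one step of the cycle was computed. Which carbon ends on cobalt was set by the drawing and not found by the calculation.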